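Student: How close can somebody come to the barrier and the transition-state geometry of this hydrogen loss when only the drawn structures are at hand?

Tutor: Let us begin with what the forecaster could see, and what not. It had the reactant `N#C[C@@H]1[CH2:3][C@@H]1[CH:9]=O`, a three-membered carbon ring that carries a cyano group on one ring carbon, a formyl group on the next, and two hydrogens on the remaining ring carbon, C3. It had the two products, `[H][H]` and `N#C[C@@H]1[CH-:3][C@@H]1[C:9]#[O+]`, and it was told which bonds change. H9 sits on the formyl carbon C9, and H3 sits on C3. C9-H9 breaks, C3-H3 breaks, and H9-H3 forms. As drawn, the product that stays behind has a positive formal charge at the oxygen end of the former formyl group and a negative formal charge on C3. Written with its labels, the step is `N#C[C@H]1[C@@H]([CH:9]=O)[CH2:3]1>>[H][H].N#C[C@H]1[C@@H]([C:9]#[O+])[CH-:3]1`. The forecaster also knew the method and the medium. It saw no energy, no distance and no frequency.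

Here is its reasoning. The forecaster reasoned that two bonds from carbon to hydrogen are given up while no new bond between the heavy atoms would pay anything back. It thought that keeping opposite charges apart with nothing around to screen them would be very costly. The forecaster expected the cyano group and the small ring to help the carbanion somewhat, and it expected the cationic end to get poor support from the neighbouring ring carbon. From this it guessed a very high barrier. On the geometry, the forecaster argued that such a costly step should push the transition state toward the product side. It therefore expected H9-H3 to stand close to its final length there, and it expected C3-H3 to be strongly stretched.

Now to the calculation. At the saddle point the reacting atoms form a ring of five atoms, and the calculation gives a single imaginary frequency of 1393i cm-1. For the reactant it gives C3-H3 measuring 1.09 Å at the reactant end of the path and C9-H9 measuring 1.12 Å. The saddle point then shows H9-H3 at 0.99 Å and C3-H3 at 1.51 Å and C9-H9 at 1.76 Å at the transition state. For the free hydrogen molecule the reference is H9-H3 measuring 0.77 Å at the product end of the path.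

How far has each bond come? One convention is needed for that question: by bond order is meant the Wiberg bond order in the IAO basis, by charge the IAO charge, at B3LYP-D3(BJ)/def2-SVP. With it, the calculation finds that H9-H3 has made 53% of its change in bond order at the transition state, and that C3-H3 has made 56% of its change in bond order. For the formyl bond, C9-H9 has made 68% of its change in bond order. As an overall figure, on average the three forming and breaking bonds stand at 59% of their change in bond order. The calculation also finds that along the path the bonds change in one stage. The charges tell how the hydrogens differ: the calculation gives H9 with a charge of -0.13 e at the transition state and H3 with a charge of 0.10 e.

Next the energies, with a second convention: unless something else is named, an energy here is an electronic energy at M06-2X/def2-TZVP on geometries from B3LYP-D3(BJ)/def2-SVP in the gas phase, and a barrier is counted from the minimum at the reactant end of the path. The calculation gives a reaction energy of 92.7 kcal/mol in electronic energy between the minima at the two ends of the path at M06-2X/def2-TZVP//B3LYP-D3(BJ)/def2-SVP in the gas phase. For the climb it gives a 131.1 kcal/mol barrier in electronic energy above the minimum at the reactant end of the path at M06-2X/def2-TZVP//B3LYP-D3(BJ)/def2-SVP in the gas phase.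

That leaves the guesses, one at a time. On the new bond between the two hydrogens, the blind forecast of 0.88 Å for H9-H3 at the transition state came out 0.11 Å too short, which counts as a hit. On the ring carbon's bond to its hydrogen, the forecast of 1.58 Å for C3-H3 came out 0.07 Å too long, which counts as a hit. On the place of the saddle point along the path, the blind forecast that the transition state would be late does not hold: the transition state is central. On the energy, the blind forecast of 104.0 kcal/mol for the barrier in electronic energy above the minimum at the reactant end of the path at M06-2X/def2-TZVP//B3LYP-D3(BJ)/def2-SVP in the gas phase came out 27.1 kcal/mol too low.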